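Start with the drawing, and read it with me: `C/C(C1OCCO1)=[C:3]1/[CH2:8][C:7](=O)[O:4]1>>CC(C1OCCO1)=[C:3]=[O:4].O=[C:7]=[CH2:8]`. What sits on the atoms that react? On the left you have a four-membered ring of C3, C8, C7 and O4. C7 carries a carbonyl oxygen outside the ring, and C8 is a methylene group between C7 and C3. C3 is joined to O4 and C8 in the ring, and by a double bond to a carbon outside it. That outer carbon bears a methyl group and a five-membered ring holding two oxygens.

The step drawn here, read from left to right, is a [2+2] cycloreversion of a 4-alkylidene beta-lactone to two ketenes.

Which bonds change? Two ring bonds break, C8-C3 and C7-O4, and these two share no atom. The other two ring bonds, C8-C7 and O4-C3, each rise to a double bond. And what is new on the right? In `CC(=[C:3]=[O:4])C1OCCO1`, C3 now bears O4 as a doubly bonded oxygen. In `[CH2:8]=[C:7]=O`, C7 now bears C8 as a methylene end joined by a double bond.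

The two barriers are taken from the reactant at its lowest located minimum; one level serves throughout, B3LYP-D3(BJ)/def2-SVP in the gas phase, for geometries and harmonic frequencies too; in this class one molecule passes through the saddle point. The energy that vibrations keep at absolute zero, the zero-point energy, differs between starting point and saddle point: that difference is added to the electronic barrier. With zero-point energy the barrier of this step reads 44.5 kcal/mol, in electronic energy 47.2 kcal/mol: they differ by the correction, -2.7 kcal/mol. The class is counted over 55 steps: their median correction is -2.8 kcal/mol, and four in five of them fall between -3.1 kcal/mol and -2.6 kcal/mol; the step told here lies inside that range. Taking 2.8 kcal/mol off the electronic barrier of each of these steps gave the one with zero-point energy to within 0.3 kcal/mol in at least four cases in five: the margin to keep. What the median correction gives here, 44.4 kcal/mol, misses the computed 44.5 kcal/mol by 0.1 kcal/mol: inside the margin.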